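`C[Si](C)(C)[C:6]1=[C:2](C)[N:1](C)[C:8](=[O:9])[C:3]1=O>>C[Si](C)(C)[C:6](/[C:2](C)=[N:1]/C)=[C:3]=O.[C-:8]#[O+:9]`

`C[C:2]1=[C:6](C(F)(F)F)[C:3](=[O:7])[C:8](=[O:9])[N:1]1C>>C/[C:2]([C:6](C(F)(F)F)=[C:3]=[O:7])=[N:1]\C.[C-:8]#[O+:9]`

Each of the two reactions drawn here, read from left to right, is a loss of carbon monoxide from a pyrrole-2,3-dione to an imidoylketene.

What stays the same in both reactions is the ring and the set of bonds that change in it. Each reactant is a five-membered ring of one nitrogen and four carbons, with two neighbouring carbonyl groups. N1 carries a methyl group and is bonded to C2 and C8; C2 carries a second methyl group and is double-bonded to C6; C6 is bonded to C3; C3 and C8 are the carbonyl carbons, and O9 is the oxygen on C8. Two bonds break, N1-C8 and C8-C3, and no bond forms between atoms that were apart. C8 and O9 leave the ring as carbon monoxide. In the open chain, N1-C2 rises to a double bond, C6-C2 drops to a single bond, and C3-C6 rises to a double bond; in the carbon monoxide, C8-O9 rises to a triple bond. The one group that is changed stands on C6: the trimethylsilyl member has a trimethylsilyl group there, the trifluoromethyl member a trifluoromethyl group. C6 is an end of neither breaking bond; it is next to C3, the atom at which C8-C3 breaks. The other product of each reaction is an open-chain imidoylketene, with the imine carbon C2 bonded to C6, the ketene carbon that bears the changed group.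

No lower barrier is named where the two lie within 1.0 kcal/mol; the zero of both barriers is the reactant at its lowest located minimum; electronic energy and the gas phase apply to every barrier here; the geometries come from B3LYP-D3(BJ)/def2-SVP for both levels. The trimethylsilyl member's barrier stands at 46.2 kcal/mol and the trifluoromethyl member's at 48.4 kcal/mol at B3LYP-D3(BJ)/def2-SVP, a gap of 2.2 kcal/mol with the trimethylsilyl member as the lower. At B3LYP-D3(BJ)/def2-TZVP one finds a barrier of 41.3 kcal/mol for the trimethylsilyl member and of 43.6 kcal/mol for the trifluoromethyl member; between the two lies a gap of 2.3 kcal/mol, the trimethylsilyl member being the lower. Going from B3LYP-D3(BJ)/def2-SVP to B3LYP-D3(BJ)/def2-TZVP, the barrier of the trimethylsilyl member moves by -4.9 kcal/mol, that of the trifluoromethyl member by -4.8 kcal/mol; the trifluoromethyl member's barrier less the trimethylsilyl member's makes a gap of +2.2 kcal/mol before the change and of +2.3 kcal/mol after, a move of 0.1 kcal/mol. Over 202 counted pairs, made of 139 reactions of this class, the sizes of the moves have these medians: 5.1 kcal/mol for a barrier, 0.3 kcal/mol for a gap; for eight of ten gaps the move is 0.5 kcal/mol or less; among the 139 pairs with a called gap at B3LYP-D3(BJ)/def2-SVP the order is the same at B3LYP-D3(BJ)/def2-TZVP for 126, the other way round for none and too close to call for 13; this pair is among those counted. With a further pair of the class in view, take the gap at B3LYP-D3(BJ)/def2-SVP as the estimate of the gap at B3LYP-D3(BJ)/def2-TZVP, usually to within 0.5 kcal/mol; a single barrier is another matter: its median move, 5.1 kcal/mol, is at least twice the gap's, 0.3 kcal/mol; these numbers leave aside how near either level comes to the truth. With 0.1 kcal/mol, the move of this pair's gap lies within the allowance of 0.5 kcal/mol; and the order stands: the lower barrier is the trimethylsilyl member's at B3LYP-D3(BJ)/def2-SVP and at B3LYP-D3(BJ)/def2-TZVP.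

How often such an estimate holds was counted on some computed cases of the class; for further cases it may hold less often.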